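The bonds to be made and broken in `CCOc1cccc[c:9]1[N+:4]#[C-:3]>>CCOc1cccc[c:9]1[C:3]#[N:4]` are two: C9-C3 forms and C9-N4 breaks. As drawn, from left to right, this step is a rearrangement of an isocyanide to a nitrile. In the reactant the ring carbon C9 carries N4, which bears a formal positive charge, and N4 is triple-bonded to the terminal atom C3, which bears a formal negative charge. In the product C9 carries C3, N4 is the terminal atom, and both formal charges are gone. N4 and C3 are joined by a triple bond on both sides of the arrow, so the drawn change lies in which of the two atoms is attached to the ring. The ethoxy group on the ring carbon next to C9 and the six-membered ring appear unchanged on both sides.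

The saddle point between the two structures and the minima on both sides were optimised at B3LYP-D3(BJ)/def2-SVP; every other level here is a single point on those geometries. How high does the saddle point stand above the reactant, where does the product lie, and what do these numbers come to at other levels? What follows is electronic energy at B3LYP-D3(BJ)/def2-SVP in the gas phase wherever nothing else is named, with each barrier counted from the reactant at its lowest located minimum. The climb from the isocyanide to the saddle point comes out as a barrier of 44.0 kcal/mol in electronic energy above the reactant at its lowest located minimum at B3LYP-D3(BJ)/def2-SVP in the gas phase. Over the step as a whole, the calculation gives a -20.5 kcal/mol reaction energy in electronic energy between the separate, relaxed molecules of the two sides at B3LYP-D3(BJ)/def2-SVP in the gas phase.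

The first single point changes the functional and keeps the basis set. For the same saddle point, this calculation yields a barrier of 44.1 kcal/mol in electronic energy above the reactant at its lowest located minimum at ωB97X-D/def2-SVP//B3LYP-D3(BJ)/def2-SVP in the gas phase. The two sides of the step are separated by a -20.2 kcal/mol reaction energy in electronic energy between the separate, relaxed molecules of the two sides at ωB97X-D/def2-SVP//B3LYP-D3(BJ)/def2-SVP in the gas phase. In electronic energy in the gas phase, the change from B3LYP-D3(BJ)/def2-SVP to ωB97X-D/def2-SVP//B3LYP-D3(BJ)/def2-SVP moves the barrier, counted from the reactant at its lowest located minimum, by 0.1 kcal/mol, which counts as about the same.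

The second single point keeps that density functional and changes the basis set. The saddle point now stands at a barrier of 41.4 kcal/mol in electronic energy above the reactant at its lowest located minimum at ωB97X-D/def2-TZVP//B3LYP-D3(BJ)/def2-SVP in the gas phase. Between the two sides of the step, the computed value is a -21.5 kcal/mol reaction energy in electronic energy between the separate, relaxed molecules of the two sides at ωB97X-D/def2-TZVP//B3LYP-D3(BJ)/def2-SVP in the gas phase. In electronic energy in the gas phase, the change from B3LYP-D3(BJ)/def2-SVP to ωB97X-D/def2-TZVP//B3LYP-D3(BJ)/def2-SVP lowers the barrier, counted from the reactant at its lowest located minimum, by 2.6 kcal/mol.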